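The forecaster pictured `[H]/N=[C:5](/CC[CH:1]=O)[CH3:7]>>[H]/N=[CH:5]/CC[C:1](=O)[CH3:7]` as a double migration with no intermediate. The drawing can be read atom by atom. C5 is the imine carbon and carries the methyl carbon C7, and C1 is the aldehyde carbon and carries H1. Two methylene carbons link C5 to C1. C1-H1 breaks and C7-C5 breaks, while C5-H1 forms and C7-C1 forms. The oxygen stays on C1 and the nitrogen stays on C5, so the drawn product has a ketone carbon at C1 and an aldehyde-type imine carbon at C5.

How high should the barrier be? The forecaster reasoned that the methyl carbon would have to sit between two trigonal centres at once. It pictured a bicyclic transition state tied together by the two-carbon link. The forecaster argued that a methyl group should migrate poorly compared with hydrogen because its carbon would offer no spare low-lying orbital for two partial bonds. The forecaster concluded that forcing both groups to bridge in one event should put the barrier well above what ordinary pericyclic steps require.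

Where on the path should the saddle point sit? The forecaster reasoned that the gain from turning an aldehyde into a ketone would roughly offset the loss from turning the more substituted imine into the less substituted one. It concluded that the step should be close to thermoneutral, and that the transition state should sit near the middle.

How long should the two partial bonds to C7 be? The forecaster expected near-symmetry to make C7-C1 and C7-C5 almost equal. The forecaster judged that C7-C1 should be marginally longer than C7-C5 because the imine end should be slightly slower to release its substituent.

These three questions now go to the calculation, and the height of the climb comes up for answer. Here what follows is electronic energy at ωB97M-V/def2-TZVP on geometries from B3LYP-D3(BJ)/def2-SVP in the gas phase wherever nothing else is named, with each barrier counted from the minimum at the reactant end of the path. The barrier in electronic energy above the minimum at the reactant end of the path in the gas phase, always with the saddle point and the minima on both sides as optimised at B3LYP-D3(BJ)/def2-SVP, comes to 91.7 kcal/mol at B3LYP-D3(BJ)/def2-SVP, 97.0 kcal/mol at M06-2X/def2-TZVP and 97.2 kcal/mol at ωB97M-V/def2-TZVP. The blind forecast of 65.0 kcal/mol for the barrier in electronic energy above the minimum at the reactant end of the path at ωB97M-V/def2-TZVP//B3LYP-D3(BJ)/def2-SVP in the gas phase came out 32.2 kcal/mol too low.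

What separates the two ends of the path in energy? The step as a whole comes with a reaction energy in electronic energy between the minima at the two ends of the path at ωB97M-V/def2-TZVP//B3LYP-D3(BJ)/def2-SVP in the gas phase that comes to -2.6 kcal/mol.

The next question concerns the methyl carbon and its two partners. The path opens with C7-C5 at 1.51 Å at the reactant end of the path. The calculation places C7-C5 at 2.16 Å at the transition state. The forecast of 2.14 Å for C7-C5 came out 0.02 Å too short, which counts as a hit. On the side of the aldehyde carbon, the path closes with C7-C1 at 1.51 Å at the product end of the path. The optimised structure has C7-C1 at 2.01 Å at the transition state. The forecast of 2.18 Å for C7-C1 came out 0.17 Å too long.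

What of the hydrogen, which travels between the same two carbons? At the two ends of the path it is bound with C1-H1 at 1.12 Å at the reactant end of the path and C5-H1 at 1.11 Å at the product end of the path. The saddle point has C1-H1 at 1.27 Å at the transition state and C5-H1 at 1.48 Å.

Which bonds carry the motion across the saddle point? The computed structure has a single imaginary frequency of 1060i cm-1. Of the stretching of the four forming and breaking bonds in the imaginary mode, C5-H1 makes up 60%. Of the stretching of the four forming and breaking bonds in the imaginary mode, C1-H1 makes up 31%. For the two bonds at the methyl carbon, of the stretching of the four forming and breaking bonds in the imaginary mode, C7-C1 makes up 5%, and of the stretching of the four forming and breaking bonds in the imaginary mode, C7-C5 makes up 4%.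

The charges on the moving groups are the next matter, and the charges are IAO charges and the bond orders are of Wiberg's kind, in the IAO basis, at B3LYP-D3(BJ)/def2-SVP. The methyl carbon goes from C7 with a charge of -0.43 e at the reactant end of the path to C7 with a charge of -0.54 e at the transition state. For the moving hydrogen the pair is H1 with a charge of 0.09 e at the reactant end of the path and H1 with a charge of 0.07 e at the transition state.

That leaves the position of the saddle point on the path. The bond order of C7-C5 at the transition state, 0.31, is smaller than that of C1-H1, 0.55. The bond order of C7-C1 at the transition state, 0.45, is larger than that of C5-H1, 0.30. Set against the two ends, C7-C5 has made 69% of its change in bond order at the transition state. For the bond to the aldehyde carbon, C7-C1 has made 45% of its change in bond order. On the hydrogen's side, C1-H1 has made 39% of its change in bond order, and C5-H1 has made 33% of its change in bond order. Along the path the bonds change in one stage. The four forming and breaking bonds have made 46% of their change in bond order on average at the transition state. The blind forecast that the transition state would be central holds: the saddle point is central.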